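We begin at the board with the groups that sit on the reacting atoms in `CO[B:3](OC)[CH2:1]/[CH:8]=[CH:7]\C.FC(F)(F)[CH:2]=[O:6]>>CO[B:3](OC)[O:6][C@H:2](C(F)(F)F)[C@@H:7](C)[CH:8]=[CH2:1]`. Boron B3 carries two methoxy groups and the methylene carbon C1. C1 is joined to C8, C8 is double-bonded to C7, and C7 carries a methyl group. On the other molecule, C2 carries a trifluoromethyl group and is double-bonded to O6. In the drawn product, B3 is bonded to O6, C2 is bonded to C7, and the double bond runs between C8 and C1.

As drawn, from left to right, this step is an allylboration of an aldehyde.

Three bonds are drawn as changing: C7-C2 forms, B3-O6 forms, and C1-B3 breaks. In the same step, C7-C8 drops to a single bond, C8-C1 rises to a double bond, and O6-C2 drops to a single bond.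

What should these structures do? The forecaster reasoned that the trifluoromethyl group would make C2 an excellent acceptor for C7. It thought the barrier should then sit below that of an ordinary aliphatic aldehyde. The forecaster expected the methoxy groups to moderate the Lewis acidity of boron and to work slightly against that effect. The forecaster guessed a barrier from the balance of these two effects. On the sequence, the forecaster reasoned that boron would coordinate O6 first and that this would polarize the carbonyl further. It expected B3-O6 to change before C7-C2. With so electrophilic an aldehyde, the transition state should lie early on the path. The whole step should also run in one continuous stage.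

Now we turn to the calculation. For its conventions, the level is B3LYP-D3(BJ)/def2-SVP in the gas phase and the energies are given in electronic energy, unless something else is named; a barrier is counted from the complex of the two partners. The bond orders are of Wiberg's kind, in the IAO basis.

Where does the transition state lie? The transition state comes at 40% of the stretch of the path in which the bonds change. What do C7-C2, B3-O6 and C1-B3 look like there? 40% into the stretch of the path in which the bonds change, the electronic energy at B3LYP-D3(BJ)/def2-SVP in the gas phase stands at 9.8 kcal/mol above the complex of the two partners; C7-C2 is 2.25 Å long (bond order 0.28), B3-O6 is 1.82 Å long (0.42), C1-B3 is 1.69 Å long (0.75). The blind forecast that the transition state would be early holds: judged by how far the bond changes have come, the transition state is early.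

How high does the saddle point stand? We get a barrier of 9.8 kcal/mol in electronic energy above the complex of the two partners at B3LYP-D3(BJ)/def2-SVP in the gas phase. Beside it stands a barrier of 13.5 kcal/mol in electronic energy above the complex of the two partners at ωB97M-V/def2-TZVP//B3LYP-D3(BJ)/def2-SVP in the gas phase. The blind forecast of 12.0 kcal/mol for the barrier in electronic energy above the complex of the two partners at B3LYP-D3(BJ)/def2-SVP in the gas phase was 2.2 kcal/mol too high.

For the two new bonds, B3-O6 is half changed at 47% of the stretch of the path in which the bonds change, and C7-C2 is half changed at 54% of that stretch. On the bond that breaks, C1-B3 is half changed at 61% of that stretch. The blind forecast that B3-O6 would change before C7-C2 along the path has the numbers leaning its way: they put B3-O6 ahead, though not by enough on every measure for a firm call.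

What do we see at C7-C2, B3-O6 and C1-B3 as we walk on along the path? 51% into the stretch of the path in which the bonds change, the electronic energy at B3LYP-D3(BJ)/def2-SVP in the gas phase stands at 7.4 kcal/mol above the complex of the two partners; C7-C2 is 2.13 Å long (bond order 0.44), B3-O6 is 1.65 Å long (0.62), C1-B3 is 1.76 Å long (0.63). Once more we look at C7-C2, B3-O6 and C1-B3: 100% into that stretch the energy stands at -27.7 kcal/mol; C7-C2 is 1.57 Å long (bond order 0.93), B3-O6 is 1.40 Å long (1.02), C1-B3 is 2.41 Å long (0.10).

The point at 100% of that stretch is not the path's end: its energy stands 13.0 kcal/mol above the minimum at the product end of the path. The step has a -40.7 kcal/mol reaction energy in electronic energy between the minima at the two ends of the path at B3LYP-D3(BJ)/def2-SVP in the gas phase. The blind forecast that the path would run in one stage holds: the path has a single stage.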